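What does the step `C[C:8](N)([CH2:9]O)[CH2:3][O:5]N>>C[C:8](N)([O:5]N)[CH2:3][CH2:9]O` do to its bonds, how far is its barrier corrected, and what margin goes with a further step of the same class?

As drawn, C8 bears a methyl group, an amino group, the hydroxymethyl carbon C9 and the methylene carbon C3, and it carries no hydrogen. C9 holds two hydrogens and the hydroxyl group. C3 holds two hydrogens and O5, and O5 is also bonded to the nitrogen of a second amino group. The reactant `C[C:8](N)([CH2:9]O)[CH2:3][O:5]N` is an open chain with a branch point at C8, it has no drawn ring, and no atom in it has a formal charge. The steps of one class all share one pattern of changing bonds between the same elements; in this step a carbon-carbon bond forms, a carbon-oxygen bond forms, a carbon-carbon bond breaks and a carbon-oxygen bond breaks; the members are steps that start from one molecule, taken from two public data sets and computed anew. For the class it counts which bonds change and which of them share an atom, nothing else in the molecule; no member has more than 10 non-hydrogen atoms.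

Here the four changes fall on two neighbouring carbons and the two atoms attached to them. C8-C9 breaks, and C3-C9 forms in the same step, which detaches the hydroxymethyl carbon from C8 and bonds it to C3. C3-O5 breaks, and C8-O5 forms, which detaches the oxygen from C3 and bonds it to C8. The product `C[C:8](N)([CH2:3][CH2:9]O)[O:5]N` is an isomer of the reactant: C8 now bears the oxygen O5 and the nitrogen of its amino group on one carbon, and C3 and C9 are the two methylene carbons of a hydroxyethyl chain on C8. At the saddle point the reacting atoms C8, C9, C3 and O5 form a ring of four atoms.

One level throughout, B3LYP-D3(BJ)/def2-SVP, geometries and harmonic frequencies included; 298.15 K, an ideal gas at 1 atm; in this class one molecule passes through the saddle point; each barrier is taken from the minimum at the reactant end of the path. The Gibbs free energy of activation is the electronic barrier plus the changes in zero-point energy and thermal enthalpy, plus the entropy term, which is minus the temperature times the change in entropy. This step has an electronic barrier of 77.1 kcal/mol; in free energy it stands at 72.6 kcal/mol: a correction of -4.5 kcal/mol. -0.5 kcal/mol is the entropy term by itself: translation and nearly all rotation of the single molecule carry through to the saddle point unchanged. 92 steps counted for the class: a median correction of -4.9 kcal/mol, four in five between -6.5 kcal/mol and -2.4 kcal/mol; this step's correction lies inside that range. The rule to carry over: electronic barrier less 4.9 kcal/mol gives the barrier in free energy, within 2.5 kcal/mol for at least four in five counted steps. On this step the rule predicts 72.2 kcal/mol, the calculation finds 72.6 kcal/mol, 0.4 kcal/mol away, inside the margin.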